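Which bonds have to be made and broken in `C[C:2](C)=[O+:1][O-:4].Fc1c(F)c(F)c(CC[SH:3])c(F)c1F>>C[C:2](C)([O:1][OH:4])[S:3]CCc1c(F)c(F)c(F)c(F)c1F`?

C2-S3 and O4-H3 have to be made, and S3-H3 has to be broken. As drawn, from left to right, this step is an addition of the S-H bond of a single thiol molecule across a carbonyl oxide, computed in the gas phase.

Take the carbonyl oxide on the left. Its carbon, C2, carries two methyl groups and no hydrogen atom, and it is drawn with a double bond to O1. O1 bears a formal positive charge and is joined to the terminal oxygen, O4, which bears a formal negative charge.

Now the thiol beside it. Its sulfur, S3, holds H3 and has one carbon neighbour, a methylene group. A second methylene group links that carbon to a six-membered aromatic ring, and the other five ring carbons each bear a fluorine atom: this is a pentafluorophenyl group.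

The right side shows a single molecule with no formal charges. H3 passes from S3 to O4, and O4 becomes the oxygen of a hydroperoxy group. C2-O1 drops to a single bond, and O1 is a neutral oxygen between C2 and O4. The new C2-S3 bond gives C2 four single bonds: to the two methyl carbons, to O1 and to S3. S3 is now a sulfide sulfur with two carbon neighbours, C2 and the methylene carbon of the chain. The product carries its hydroperoxy group and its sulfide sulfur on the same carbon, C2.

The two levels differ in how the energy is computed, not in the structures: the geometries are those of B3LYP-D3(BJ)/def2-SVP; the energies are electronic, in the gas phase; reaction energies are differences between the separate, relaxed molecules of the two sides. For this step the calculation gives a reaction energy of -44.4 kcal/mol at M06-2X/def2-TZVP and of -43.7 kcal/mol at ωB97M-V/def2-TZVP: the reaction energy shifts by +0.7 kcal/mol. Within the class, over 92 counted steps, the same change of level shifts the reaction energy by +0.9 kcal/mol in the median, by +0.7 kcal/mol to +1.2 kcal/mol in eight of ten; this step is among those counted and lies at the lower end of that span. As to a further step of the class, its reaction energy at M06-2X/def2-TZVP plus 0.9 kcal/mol stands for the one at ωB97M-V/def2-TZVP, usually to within 0.3 kcal/mol (how far that span reaches from its median); it is the shift's spread that the margin measures: how near either level comes to the true value is another matter. This step by the rule: -44.4 kcal/mol plus 0.9 kcal/mol comes to -43.5 kcal/mol; the calculation at ωB97M-V/def2-TZVP has -43.7 kcal/mol, 0.2 kcal/mol away, inside the margin; without the median shift the two values lie 0.7 kcal/mol apart.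

How often such an estimate holds was counted on some computed cases of the class; for further cases it may hold less often.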